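The bonds at stake appear in this step, where an aldehyde on an indole meets an iridium complex: `c1ccc2c(Cc3[nH]c4ccccc4c3[CH:7]=[O:5])c[nH]c2c1.[IrH+:1]<-1<-2<-3<-4<-5(<-[cH]6[cH]4[cH-]1[cH]3[cH]62)[N:2](CC[NH2:4]5)S(=O)(C)=O>>c1ccc2c(Cc3[nH]c4ccccc4c3[CH2:7][OH:5])c[nH]c2c1.[Ir+:1]1<-2<-3<-4<-5(<-[cH]6[cH]5[cH-]4[cH]3[cH]26)[NH:4]CC[N:2]1S(=O)(=O)C`. In the drawing C7-H1 and O5-H4 form while Ir1-H1 and N4-H4 break. What happens here is the reduction of a carbonyl group by an iridium hydride and the amine bound beside it. At the start Ir1 carries cyclopentadienyl and a mesylated ethylenediamine, with N2 carrying the mesyl group and N4 carrying H4, while H1 sits on the metal. The structures and energies were computed with OrbMol v2, a neural network potential. The whole is neutral, as the charges drawn on the metal and on its ring cancel, and at the start and at the end the two drawn molecules form a single complex. The aldehyde carbon C7 stands on the third position of one indole, whose neighbouring ring carbon carries a methylene link to a second indole. The aromatic ring on C7 faces the ring ligand of Ir1, and the opposite arrangement was not computed.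

The forecaster was given the structures, the type of step, the method and a remark on the start, but no number. The forecaster began at the aldehyde: the indole nitrogen pushed density into the carbonyl, which made C7 a poor hydride acceptor, and reduction gave up that conjugation, raising barrier and reaction energy against a plain aryl aldehyde. O5 was unusually basic, however, and the forecaster had it take H4 strongly and early, with proton transfer from N4 running ahead of or alongside hydride delivery in one asynchronous step. On the metal, the forecaster reasoned that the bare ring donated less than a permethylated ring and that the mesyl group on N2 weakened the hydride further, both pushing the saddle point later, while nitrogen donation from N4 and N2 helped by stabilising the unsaturated amido product. The forecaster credited the aromatic ring on C7 with a dispersive attraction present at start and saddle point alike, and judged that it lowered the barrier only slightly. With a hydrogen-bonded minimum as the start, the forecaster settled on a moderate barrier. The product was placed a little uphill, the alcohol not fully repaying the lost conjugation and the unsaturated metal. H1 was pictured roughly midway along its path but somewhat late, with Ir1-H1 stretched and C7-H1 still long.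

The hydride still bridges metal and carbon at the transition state, nearer to carbon, while the proton is on the move. In the starting form Ir1-H1 is 1.61 Å, at the top of the barrier 1.88 Å, and at the top of the barrier C7-H1 is 1.23 Å, in the final form 1.10 Å. N4-H4 runs from 1.02 Å in the starting form to 1.22 Å at the top of the barrier, and in the final form O5-H4 reads 0.98 Å. No length is given for O5-H4 at the saddle point, where the method is less certain. O5-C7 reads 1.33 Å at the top of the barrier, against 1.22 Å in the starting form and 1.42 Å in the final form. At the top of the barrier Ir1-N4 comes to 2.08 Å; it is 2.13 Å in the starting form and 1.93 Å in the final form, and Ir1-N2 passes from 2.09 Å through 2.07 Å at the top of the barrier to 2.02 Å. The angle Ir1-H1-C7 is 147° at the top of the barrier, and the angle N4-H4-O5 measures 166° at the top of the barrier. OrbMol v2 imitates ωB97M-V/def2-TZVPD; a small network trained at this level on similar steps corrected the electronic energies. Zero-point energy is missing from the electronic energies, while a hydrogen moves in this step. Barriers count from the starting form, in gas-phase electronic energy. The step has a 25.0 kcal/mol barrier. The start is one located arrangement of the partners, in one conformer, which need not be the lowest. Counted from the start, the final form is 7.9 kcal/mol higher, which leaves 17.1 kcal/mol for the reverse step.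

Turning to the forecast, the forecast of 13.0 kcal/mol for the barrier lay 12.0 kcal/mol too low, and on end minus start the forecaster said 5.0 kcal/mol, which is 2.9 kcal/mol too low. The forecast of 1.48 Å for C7-H1 at the saddle lay 0.25 Å too long, and the guess of 1.74 Å for Ir1-H1 in the transition structure came out 0.14 Å too short.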